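The ring of atoms in which the bonds change belongs to the step `[N-:2]=[N+:9]=[O:5].C[Si](C)(C)C[C:6]#[CH:1]>>C[Si](C)(C)C[c:6]1[o:5][n:9][n:2][cH:1]1`: at the saddle point it holds five atoms, O5, N9, N2, C1 and C6. As drawn, from left to right, this step is a 1,3-dipolar cycloaddition of nitrous oxide to an alkyne.

On the left stand two molecules. The chain of three atoms in `[N-:2]=[N+:9]=[O:5]` runs from N2, with its formal negative charge, through N9, with its formal positive charge, to O5. In the alkyne `[CH:1]#[C:6]C[Si](C)(C)C`, C1 carries the hydrogen and C6 carries the methylene group that leads to the silicon atom with its three methyl groups. Two bonds form, O5-C6 and N2-C1, and they close the ring of the product `C[Si](C)(C)C[c:6]1[cH:1][n:2][n:9][o:5]1`. As drawn, O5-N9 drops to a single bond and C1-C6 drops from a triple to a double bond. The silicon-bearing side chain stays on C6.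

How high does the saddle point stand above the separated molecules, and how far does that number differ from one level of theory to another? What energy separates the two sides at each level?

The saddle point and the minima on both sides were optimised at B3LYP-D3(BJ)/def2-SVP in gas phase. Every other level here is a single point on those geometries. For what comes next, energies are given in electronic energy at B3LYP-D3(BJ)/def2-SVP in the gas phase and a barrier is counted from the separated molecules, unless something else is named.

Three further levels are taken in this order: B3LYP/6-31G(d), then ωB97X-D/def2-SVP, which keeps the basis set of the geometry's own level, then ωB97X-D/def2-TZVP, which carries the same functional with another basis set. For the first of the three, set against B3LYP-D3(BJ)/def2-SVP, B3LYP/6-31G(d)//B3LYP-D3(BJ)/def2-SVP raises the barrier, counted from the separated molecules, by 2.6 kcal/mol (this shift includes the effect of dropping the dispersion correction); both barriers are in electronic energy in the gas phase. For the second, set against B3LYP-D3(BJ)/def2-SVP, ωB97X-D/def2-SVP//B3LYP-D3(BJ)/def2-SVP raises the barrier, counted from the separated molecules, by 5.0 kcal/mol; both barriers are in electronic energy in the gas phase. For the third, set against B3LYP-D3(BJ)/def2-SVP, ωB97X-D/def2-TZVP//B3LYP-D3(BJ)/def2-SVP raises the barrier, counted from the separated molecules, by 8.7 kcal/mol; both barriers are in electronic energy in the gas phase.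

The barriers themselves come in the same order, opening with the level of the geometry. There the calculation arrives at a barrier of 21.8 kcal/mol at B3LYP-D3(BJ)/def2-SVP in the gas phase, in electronic energy, above the separated molecules. The first single point assigns the step a barrier of 24.4 kcal/mol at B3LYP/6-31G(d)//B3LYP-D3(BJ)/def2-SVP in the gas phase, in electronic energy, above the separated molecules. Next comes a barrier of 26.8 kcal/mol at ωB97X-D/def2-SVP//B3LYP-D3(BJ)/def2-SVP in the gas phase, in electronic energy, above the separated molecules. The last entry in the series is a barrier of 30.5 kcal/mol at ωB97X-D/def2-TZVP//B3LYP-D3(BJ)/def2-SVP in the gas phase, in electronic energy, above the separated molecules.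

Now the two ends of the path, the separated reactants and the ring product. The series opens with a -46.8 kcal/mol reaction energy at B3LYP-D3(BJ)/def2-SVP in the gas phase, in electronic energy, between the separate, relaxed molecules of the two sides. The first single point assigns the step a -47.4 kcal/mol reaction energy at B3LYP/6-31G(d)//B3LYP-D3(BJ)/def2-SVP in the gas phase, in electronic energy, between the separate, relaxed molecules of the two sides. Next comes a -49.9 kcal/mol reaction energy at ωB97X-D/def2-SVP//B3LYP-D3(BJ)/def2-SVP in the gas phase, in electronic energy, between the separate, relaxed molecules of the two sides. The series closes with a -44.4 kcal/mol reaction energy at ωB97X-D/def2-TZVP//B3LYP-D3(BJ)/def2-SVP in the gas phase, in electronic energy, between the separate, relaxed molecules of the two sides.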